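The step as drawn is `C[c:9]1[cH:5][cH:4]c(=O)o[cH:3]1.CC(=O)[C:1]#[CH:6]>>CC(=O)[C:1]1=[CH:6][C@H:4]2C(=O)O[C@@H:3]1[C:9](C)=[CH:5]2`. In the ring of the first molecule, C3 carries a hydrogen and sits next to the ring oxygen, while C4 carries a hydrogen and sits next to the ring carbonyl carbon. The methyl group stands on C9, which is bonded to C3 and C5. In the second molecule, the acetyl group stands on C1 of the triple bond, and C6 carries only a hydrogen.

As drawn, from left to right, this step is a Diels-Alder reaction of a 2-pyrone with an alkyne.

Two bonds form, C4-C6 and C3-C1. The triple bond C6-C1 drops to a double bond, and C5-C9 rises to a double bond. C4-C5 and C9-C3 each drop to a single bond. The ring oxygen and the carbonyl carbon stay in the product as a bridge between C3 and C4.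

The forecaster reasoned that the acetyl group on C1 would pull electron density out of the triple bond and lower the barrier. It reasoned that the pyrone ring would sacrifice the stabilisation of its delocalized system and raise the barrier. The forecaster thought, mistakenly, that a diene locked in a ring would also raise it, whereas the lock in itself helps by holding the diene in the shape that the reaction needs. The forecaster expected these ring costs, as it saw them, to leave a barrier above that of a simple open-chain diene. For the overall energy, the forecaster reasoned that turning pi bonds into two new single bonds would release energy. It expected the lost delocalization and the cost of the bridged product to claw back a good part of that. It also assumed, mistakenly, that an alkyne partner should give a less favourable adduct than an alkene would, whereas addition to an alkyne generally releases more energy.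

Now for figures: energies are given in electronic energy at ωB97M-V/def2-TZVP//B3LYP-D3(BJ)/def2-SVP in the gas phase, unless something else is named, and a barrier is counted from the separated molecules. The climb to the saddle point comes to a barrier of 18.0 kcal/mol in electronic energy above the separated molecules at ωB97M-V/def2-TZVP//B3LYP-D3(BJ)/def2-SVP in the gas phase. The blind forecast of 26.0 kcal/mol for the barrier in electronic energy above the separated molecules at ωB97M-V/def2-TZVP//B3LYP-D3(BJ)/def2-SVP in the gas phase came out 8.0 kcal/mol too high.

Other levels can be tried on the same structures. On the geometries optimised at B3LYP-D3(BJ)/def2-SVP, the saddle point's and those of the minima on both sides, the barrier in electronic energy above the separated molecules in the gas phase comes to 13.1 kcal/mol at B3LYP-D3(BJ)/def2-SVP, 22.2 kcal/mol at B3LYP/6-31G(d), 16.9 kcal/mol at ωB97X-D/def2-SVP and 18.0 kcal/mol at ωB97M-V/def2-TZVP. Two of these can be set directly against the starting level. Set against B3LYP-D3(BJ)/def2-SVP, B3LYP/6-31G(d)//B3LYP-D3(BJ)/def2-SVP raises the barrier, counted from the separated molecules, by 9.1 kcal/mol, both in electronic energy in the gas phase. Set against B3LYP-D3(BJ)/def2-SVP, ωB97X-D/def2-SVP//B3LYP-D3(BJ)/def2-SVP raises the barrier, counted from the separated molecules, by 3.8 kcal/mol, both in electronic energy in the gas phase.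

Four further shifts close the account of the barrier. Going from the gas phase to a conductor-like polarizable continuum model of acetonitrile at B3LYP-D3(BJ)/def2-SVP, in electronic energy, raises the barrier, counted from the separated molecules, by 2.0 kcal/mol, and going from the gas phase to the SMD (solvation model based on density) continuum model of acetonitrile at B3LYP-D3(BJ)/def2-SVP, in electronic energy, raises the barrier, counted from the separated molecules, by 1.5 kcal/mol. Going from the gas phase to a conductor-like polarizable continuum model of toluene at B3LYP-D3(BJ)/def2-SVP, in electronic energy, moves the barrier, counted from the separated molecules, by 1.0 kcal/mol, which counts as about the same, and going from the gas phase to the SMD (solvation model based on density) continuum model of toluene at B3LYP-D3(BJ)/def2-SVP, in electronic energy, raises the barrier, counted from the separated molecules, by 1.2 kcal/mol.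

That leaves the question of where the step leads. The step ends on a reaction energy of -39.8 kcal/mol in electronic energy between the minima at the two ends of the path at ωB97M-V/def2-TZVP//B3LYP-D3(BJ)/def2-SVP in the gas phase. The calculation also gives a reaction energy of -36.4 kcal/mol in electronic energy between the minima at the two ends of the path at B3LYP-D3(BJ)/def2-SVP in the gas phase. The step further shows a reaction energy of -46.8 kcal/mol in electronic energy between the separate, relaxed molecules of the two sides at ωB97M-V/def2-TZVP//B3LYP-D3(BJ)/def2-SVP in the gas phase. The blind forecast of -21.0 kcal/mol for the reaction energy in electronic energy between the separate, relaxed molecules of the two sides at ωB97M-V/def2-TZVP//B3LYP-D3(BJ)/def2-SVP in the gas phase came out 25.8 kcal/mol too high.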